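`O=C1CC[N+:7](=[CH2:9])[N-:8]1.OC[C:3]#[CH:2]>>O=C1CC[N:7]2[CH2:9][C:3](CO)=[CH:2][N:8]12`

`O=C1CC[N+:7](=[CH2:9])[N-:8]1.FC(F)(F)[C:3]#[CH:2]>>O=C1CC[N:7]2[CH2:9][C:3](C(F)(F)F)=[CH:2][N:8]12`

Taken from left to right as drawn, each of the two reactions is a 1,3-dipolar cycloaddition of an azomethine imine to an alkyne.

The single change between the two structures is one group on C3: the hydroxymethyl member carries a hydroxymethyl group there, the trifluoromethyl member a trifluoromethyl group. The left-hand side of each reaction holds two separate molecules. One, in both members, is the azomethine imine: a five-membered ring with a carbonyl group, in which N7 bears a positive charge and a double bond to the methylene carbon C9, and the neighbouring N8 bears a negative charge. The other is an alkyne, with a triple bond C3-C2, a hydrogen on C2 and the changed group on C3. The right-hand side holds one neutral molecule of two five-membered rings that share the nitrogens N7 and N8. Its new ring runs N7, C9, C3, C2, N8. In both members two bonds form, C9-C3 and N8-C2. C9-N7 drops to a single bond, C3-C2 drops to a double bond, and the formal charges on N7 and N8 are gone. The changed group sits directly on C3 on each side, an atom whose bonds change: on an alkyne carbon at the left, on a ring carbon at the right.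

One definition serves both members: right-hand side less left-hand side, taken between the separate, relaxed molecules of the two sides; the four numbers rest on the structures optimised in the gas phase; the level B3LYP-D3(BJ)/def2-SVP and electronic energy are common to the four reaction energies; lower means more negative or less positive, and a lower member is named only where the two differ by more than 1.0 kcal/mol.

For the reaction energy in the gas phase the calculation returns -63.0 kcal/mol for the hydroxymethyl member and -68.7 kcal/mol for the trifluoromethyl member; the difference comes to 5.7 kcal/mol, and the lower value belongs to the trifluoromethyl member.

Taken in a conductor-like polarizable continuum model of toluene, the reaction energy is -58.5 kcal/mol in the hydroxymethyl member's case and -64.6 kcal/mol in the trifluoromethyl member's; the two differ by 6.1 kcal/mol, with the trifluoromethyl member the lower.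

The trifluoromethyl member's reaction energy less the hydroxymethyl member's equals the energy of an exchange on paper, in which the trifluoromethyl member's reaction runs forwards and the hydroxymethyl member's backwards.

From the gas phase to the conductor-like model of toluene, +4.5 kcal/mol is the shift of the hydroxymethyl member's reaction energy and +4.1 kcal/mol that of the trifluoromethyl member's; with its sign, the difference is -5.7 kcal/mol before and -6.1 kcal/mol after the change, 0.4 kcal/mol apart.

For 263 counted pairs from 257 reactions of the class, signs aside, the median is 3.1 kcal/mol for a reaction energy's shift and 0.3 kcal/mol for a difference's change, and 0.7 kcal/mol bounds the change in eight pairs out of ten; a lower member is named in the gas phase in 197 pairs; in the conductor-like model of toluene that member stays lower in 191, gives way in none, and the call is too close in 6; this pair is one of the pairs counted for the class.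

Given a further pair from this class, carry the difference in the gas phase over unchanged; eight times out of ten the difference in the conductor-like model of toluene lies within 0.7 kcal/mol of that; the ranking is kept in 191 of 197 ranked pairs; single reaction energies are shifted at least twice as much, 3.1 kcal/mol against 0.3 kcal/mol in the median; the 0.7 kcal/mol reflects how the differences scatter, not how accurate the continuum model is.

Carried over unchanged, this pair's difference would be off by 0.4 kcal/mol, within the 0.7 kcal/mol allowed; the trifluoromethyl member stays the lower member, in the gas phase and in the conductor-like model of toluene.

How often such an estimate holds was counted on some computed cases of the class; for further cases it may hold less often.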